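`N[C:4]1=[N:9][CH2:3][C:7](=O)[N:6]=[CH:5]1`

Six atoms carry every change in this step: C3, C7, N6, C5, C4 and N9, and at the saddle point these reacting atoms form a ring of six atoms. The starting molecule is `N[C:4]1=[N:9][CH2:3][C:7](=O)[N:6]=[CH:5]1`, and what leaves the step is the open chain `N/[C:4]([N:9]=[CH2:3])=[CH:5]/[N:6]=[C:7]=O`.

What do the drawings demand? C3-C7 breaks, which opens the cycle between the methylene carbon and the carbonyl carbon. Around the remaining atoms the double bonds shift by one place. C3-N9 rises to a double bond, and C4-N9 drops to a single bond. C4-C5 rises to a double bond, and C5-N6 drops to a single bond. C7-N6 rises to a double bond, so C7 ends up doubly bonded to both nitrogen and oxygen. The amino group on C4 keeps its place throughout.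

The saddle point and the minima on both sides of it were optimised at B3LYP-D3(BJ)/def2-SVP; every other level named below is a single point on those structures. A sceptic now has to ask several things. How high is the climb at the level that found the geometries? What does each of the other levels make of it? How much does the reaction energy depend on the level? By how much does the barrier move when the level is exchanged?

Before any value can be weighed, its convention has to be fixed: energies are given in electronic energy at B3LYP-D3(BJ)/def2-SVP in the gas phase, unless something else is named, and a barrier is counted from the minimum at the reactant end of the path.

As for the height of the climb, the barrier in electronic energy above the minimum at the reactant end of the path in the gas phase, always with the saddle point and the minima on both sides as optimised at B3LYP-D3(BJ)/def2-SVP, comes to 30.5 kcal/mol at B3LYP-D3(BJ)/def2-SVP, 30.6 kcal/mol at B3LYP/def2-SVP and 39.3 kcal/mol at ωB97M-V/def2-TZVP.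

Next comes the energy difference between ring and chain. For the geometry's own level the calculation gives a 9.8 kcal/mol reaction energy in electronic energy between the minima at the two ends of the path at B3LYP-D3(BJ)/def2-SVP in the gas phase. The second level in the series yields a 9.2 kcal/mol reaction energy in electronic energy between the minima at the two ends of the path at B3LYP/def2-SVP//B3LYP-D3(BJ)/def2-SVP in the gas phase. The third yields a 14.6 kcal/mol reaction energy in electronic energy between the minima at the two ends of the path at ωB97M-V/def2-TZVP//B3LYP-D3(BJ)/def2-SVP in the gas phase.

What remains is the size of each shift against the geometry's own level, in the same order of levels. For the first exchange, going from B3LYP-D3(BJ)/def2-SVP to B3LYP/def2-SVP//B3LYP-D3(BJ)/def2-SVP, in electronic energy in the gas phase, moves the barrier, counted from the minimum at the reactant end of the path, by 0.2 kcal/mol, which counts as about the same. For the second exchange, going from B3LYP-D3(BJ)/def2-SVP to ωB97M-V/def2-TZVP//B3LYP-D3(BJ)/def2-SVP, in electronic energy in the gas phase, raises the barrier, counted from the minimum at the reactant end of the path, by 8.8 kcal/mol.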